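In `CCc1cccc([C:9]#[N+:8][S-:4])c1.Cl[C:1]#[CH:6]>>CCc1cccc(-[c:9]2[n:8][s:4][cH:6][c:1]2Cl)c1`, an aryl ring with an ethyl group sits on C9, N8 is bonded to C9, and S4 is bonded to N8, which gives a chain of three atoms that ends in sulfur. The drawn formal charges are a plus on N8 and a minus on S4. The other partner is a two-carbon alkyne, with chlorine on C1 and hydrogen on C6. In the drawing, C9-C1 forms and S4-C6 forms. The product carries a five-membered ring with nitrogen and sulfur side by side. The chlorine and the aryl ring stand on neighbouring ring carbons, and the ring hydrogen sits on the carbon next to sulfur. The step drawn here, read from left to right, is a 1,3-dipolar cycloaddition of a nitrile sulfide to an alkyne.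

From the structures one would expect a short-lived dipole of high energy. The forecaster reasoned that such a dipole should be very reactive, and that this reactivity should hold the barrier down. The forecaster judged that weak pi bonds should give way to sigma bonds. It expected a strongly downhill reaction, since an aromatic ring should arise from an alkyne and a high-energy dipole.

How high is the climb, and in which kind of energy? Unless something else is named, an energy here is an electronic energy at ωB97M-V/def2-TZVP on geometries from B3LYP-D3(BJ)/def2-SVP in the gas phase, and a barrier is counted from the separated molecules. The calculation gives a barrier of 12.1 kcal/mol in electronic energy above the separated molecules at ωB97M-V/def2-TZVP//B3LYP-D3(BJ)/def2-SVP in the gas phase. The blind forecast of 13.0 kcal/mol for the barrier in electronic energy above the separated molecules at ωB97M-V/def2-TZVP//B3LYP-D3(BJ)/def2-SVP in the gas phase came out 0.9 kcal/mol too high, which counts as a hit.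

Zero-point energy comes in next, as a barrier of 12.5 kcal/mol in electronic energy with zero-point energy above the separated molecules at ωB97M-V/def2-TZVP//B3LYP-D3(BJ)/def2-SVP in the gas phase. The enthalpy of activation is the enthalpy of the saddle point minus that of the separated molecules, with zero-point and thermal energy counted in each. For the enthalpy, the step has a barrier of 12.1 kcal/mol in enthalpy above the separated molecules at ωB97M-V/def2-TZVP//B3LYP-D3(BJ)/def2-SVP in the gas phase. Free energy enters with a barrier of 23.4 kcal/mol in free energy (harmonic, 1 atm) above the separated molecules at ωB97M-V/def2-TZVP//B3LYP-D3(BJ)/def2-SVP in the gas phase. The treatment of low modes brings a barrier of 24.1 kcal/mol in free energy (low modes after Grimme, 1 atm) above the separated molecules at ωB97M-V/def2-TZVP//B3LYP-D3(BJ)/def2-SVP in the gas phase. The change of standard state brings a barrier of 21.5 kcal/mol in free energy (harmonic, 1 M) above the separated molecules at ωB97M-V/def2-TZVP//B3LYP-D3(BJ)/def2-SVP in the gas phase and a barrier of 22.2 kcal/mol in free energy (low modes after Grimme, 1 M) above the separated molecules at ωB97M-V/def2-TZVP//B3LYP-D3(BJ)/def2-SVP in the gas phase.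

Then the structures stay fixed and the level of theory changes. Keeping the structures of the saddle point and of the minima on both sides as B3LYP-D3(BJ)/def2-SVP gave them, the barrier in electronic energy above the separated molecules in the gas phase is 8.0 kcal/mol at B3LYP-D3(BJ)/def2-SVP, 14.3 kcal/mol at M06-2X/def2-TZVP, 13.7 kcal/mol at ωB97X-D/6-311+G(d,p), 12.2 kcal/mol at ωB97X-D/def2-SVP and 12.1 kcal/mol at ωB97M-V/def2-TZVP. Going from B3LYP-D3(BJ)/def2-SVP to M06-2X/def2-TZVP//B3LYP-D3(BJ)/def2-SVP, in electronic energy in the gas phase, raises the barrier, counted from the separated molecules, by 6.3 kcal/mol. Likewise, going from B3LYP-D3(BJ)/def2-SVP to ωB97X-D/6-311+G(d,p)//B3LYP-D3(BJ)/def2-SVP, in electronic energy in the gas phase, raises the barrier, counted from the separated molecules, by 5.7 kcal/mol. In the same way, going from B3LYP-D3(BJ)/def2-SVP to ωB97X-D/def2-SVP//B3LYP-D3(BJ)/def2-SVP, in electronic energy in the gas phase, raises the barrier, counted from the separated molecules, by 4.2 kcal/mol.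

Continuum models of the surrounding medium come last. Going from the gas phase to a conductor-like polarizable continuum model of acetonitrile at B3LYP-D3(BJ)/def2-SVP, in electronic energy, raises the barrier, counted from the separated molecules, by 2.4 kcal/mol. With the second model of that solvent, going from the gas phase to the SMD (solvation model based on density) continuum model of acetonitrile at B3LYP-D3(BJ)/def2-SVP, in electronic energy, raises the barrier, counted from the separated molecules, by 2.2 kcal/mol. For the other solvent, going from the gas phase to a conductor-like polarizable continuum model of toluene at B3LYP-D3(BJ)/def2-SVP, in electronic energy, raises the barrier, counted from the separated molecules, by 1.2 kcal/mol. Its second model completes the set: going from the gas phase to the SMD (solvation model based on density) continuum model of toluene at B3LYP-D3(BJ)/def2-SVP, in electronic energy, raises the barrier, counted from the separated molecules, by 1.8 kcal/mol.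

Where the step leads is the last question. The path ends in a reaction energy of -84.0 kcal/mol in electronic energy between the minima at the two ends of the path at ωB97M-V/def2-TZVP//B3LYP-D3(BJ)/def2-SVP in the gas phase. The geometry's own level has a reaction energy of -75.5 kcal/mol in electronic energy between the minima at the two ends of the path at B3LYP-D3(BJ)/def2-SVP in the gas phase. The step also has a reaction energy of -90.0 kcal/mol in electronic energy between the separate, relaxed molecules of the two sides at ωB97M-V/def2-TZVP//B3LYP-D3(BJ)/def2-SVP in the gas phase. The blind forecast of -75.0 kcal/mol for the reaction energy in electronic energy between the separate, relaxed molecules of the two sides at ωB97M-V/def2-TZVP//B3LYP-D3(BJ)/def2-SVP in the gas phase came out 15.0 kcal/mol too high.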